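Look at the drawing first: `C[C:2](C)([CH3:4])[O:6][C:3](N(CC(F)=C1CCCCC1)Cc1ccc(F)cc1)=[O:5]>>C[C:2](C)=[CH2:4].FC(CN(Cc1ccc(F)cc1)[C:3](=[O:6])[OH:5])=C1CCCCC1`. C2 is a tertiary carbon. It carries two methyl groups and C4, a third methyl carbon that holds H4. C2 is also bonded to O6, and O6 sits on the carbonyl carbon C3. Besides O6, C3 bears O5 and a nitrogen. That nitrogen carries a fluorobenzyl group and a fluorinated alkenyl chain.

Read left to right, the step is a loss of isobutene from a tert-butyl carbamate.

Bond bookkeeping from the two sides: O5-H4 forms, while C2-O6 and C4-H4 break. C3-O5 becomes single, O6-C3 becomes a double bond, and C2-C4 becomes a double bond.

What would one guess from this alone? One would expect the alkyl groups on C2 to stabilise positive charge. The forecaster pictured a transition state like a tight ion pair. It also expected the nitrogen lone pair to make O5 more basic and to lower the barrier slightly. The forecaster reasoned that charge separation would stay costly in the gas phase. It thought that loosened modes would bring only a small entropy gain. For the proton, the forecaster reasoned that C4 would be a poor acid until cation character developed and that the carbonyl oxygen would be a strong acceptor. It expected H4 to be moderately stretched from C4 and somewhat farther from O5.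

Now the lengths. The computation yields C2-O6 measuring 1.46 Å in the path's first minimum and C4-H4 measuring 1.09 Å at the start of the path. Next comes 1.38 Å for O5-H4 and 2.14 Å for C2-O6 and 1.26 Å for C4-H4 at the saddle point. As a reference there is O5-H4 measuring 0.98 Å in the path's last minimum.

The blind forecast of 1.35 Å for O5-H4 in the transition structure came out 0.03 Å too short. The forecast of 1.28 Å for C4-H4 ended up 0.02 Å too long.

How far has each bond changed at the saddle point? The bond orders are of Wiberg's kind, from GFN2-xTB. The three bonds to hydrogen and oxygen come out with O5-H4 with a bond order of 0.29 at the saddle point, C2-O6 with a bond order of 0.23 and C4-H4 with a bond order of 0.53. Around C3, the computed structure has C3-O5 with a bond order of 1.32 and O6-C3 with a bond order of 1.40. On the alkene side there is C2-C4 with a bond order of 1.35.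

How high is the step? Barriers count from the minimum on the reactant side, in gas-phase free energy (low modes after Grimme, 298 K, 1 atm). The source of the coordinates and energies is OrbMol v2, a neural network potential. The potential was trained to match ωB97M-V with def2-TZVPD. A small network taught on like steps at the potential's target DFT level corrected the electronic energies. This step carries a 36.2 kcal/mol barrier. The blind guess of 38.0 kcal/mol for the barrier proved 1.8 kcal/mol too high. A single starting conformer lies behind the barrier.

Where does the step finish? It closes with a 7.4 kcal/mol reaction energy, between the minima at either end, where the products lie together as one complex. The correction enters the electronic energy only, and the thermal terms are the potential's own.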